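Which bonds change in `C/[CH:4]=[CH:3]/CCC/[CH:7]=[C:5](\C(F)(F)F)[CH:9]=[CH2:2]>>C[C@@H:4]1[CH2:2][CH:9]=[C:5](C(F)(F)F)[C@H:7]2CCC[C@H:3]21`, and how high is the barrier of this step?

C5 carries the trifluoromethyl group and stands between C7 and C9. C7 bears one hydrogen and the end of a chain of three methylene groups; C9 bears one hydrogen and is bonded to C2, a methylene end with no substituent. The other end of the chain sits on C3, and C3 is doubly bonded to C4, which carries the methyl group. The molecule holds three carbon-carbon double bonds: C5-C7 and C2-C9 are joined through the single bond C9-C5 and make up a diene, and C4-C3 is separated from them by the chain. The diene ends in C7 and C2, the separate double bond ends in C3 and C4, and the chain ties C7 to C3 within one molecule. This is the arrangement of an intramolecular Diels-Alder reaction.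

C7-C3 forms, and this bond closes a ring through the three methylene groups. C2-C4 forms, and this bond closes a second ring through C9 and C5. In the same step C4-C3 drops to a single bond, C5-C7 drops to a single bond and C2-C9 drops to a single bond, and C9-C5 rises to a double bond. The product `C[C@@H:4]1[CH2:2][CH:9]=[C:5](C(F)(F)F)[C@H:7]2CCC[C@@H:3]12` thus has a six-membered ring fused to a five-membered ring, with C3 and C7 shared by both. Its one double bond is C9-C5, with the trifluoromethyl group on C5; the methyl group stays on C4, and C2 is now a ring methylene between C4 and C9. C3, C4 and C7 are stereocentres as drawn. The saddle point of this step has the cis shape.

Each number in a solvent rests on single points at the gas-phase geometries, in electronic energy at B3LYP-D3(BJ)/def2-SVP, and is set against the gas phase; the barrier is counted from the minimum at the reactant end of the path; up to 0.5 kcal/mol counts as about the same. The calculation finds a barrier of 21.4 kcal/mol in the gas phase. For acetonitrile, the conductor-like model leaves the barrier unchanged to the tenth of a kcal/mol; SMD raises it by 0.2 kcal/mol: both count as about the same as in the gas phase. For toluene, the conductor-like model leaves the barrier unchanged to the tenth of a kcal/mol; SMD raises it by 0.1 kcal/mol: both count as about the same as in the gas phase. Between the two solvents in the conductor-like model the barrier differs by 0.0 kcal/mol, which counts as about the same. Charges are IAO charges. The labelled atoms as drawn are the carbons C2, C3, C4, C5, C7 and C9; at them C2-C4 and C7-C3 form, C4-C3, C5-C7 and C2-C9 drop to single bonds, and C9-C5 rises to a double bond. The labelled atoms bear about as much charge, whatever its sign, at the transition state as at the reactant end of the path. In every 100 steps computed alike whose labelled atoms bear about as much charge, signs aside, at the transition state, acetonitrile in the conductor-like model lowers the barrier in 46, raises it in 18 and leaves it about the same in 36: this step belongs to the 36 with about the same barrier; in SMD acetonitrile leaves this step's barrier about the same.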